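How does this diazo compound add to the alkyne, how high is the barrier, and which new bond gets there first?

Begin with the drawing, `C[Si](C)(C)[CH:3]=[N+:4]=[N-:5].c1coc([C:2]#[CH:8])n1>>C[Si](C)(C)[C@@H:3]1[N:4]=[N:5][C:2](c2ncco2)=[CH:8]1`. The trimethylsilyl group sits on C3, the carbon end of the diazo unit, which also carries one hydrogen and is bonded to N4. The oxazole ring sits on C2, one end of the alkyne, and C8 at the other end bears one hydrogen.

The step drawn here, read from left to right, is a 1,3-dipolar cycloaddition of a diazo compound to an alkyne.

Partner A is `C[Si](C)(C)[CH:3]=[N+:4]=[N-:5]`, which bears C3, N4 and N5, and partner B is `[CH:8]#[C:2]c1ncco1`, which bears C2 and C8.

Now compare the two sides of the drawing. C3-C8 and N5-C2 are the two bonds that form, and they close a five-membered ring. In that ring C3-N4 drops to a single bond, and C8-C2 is drawn as a double bond.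

Before we look at any numbers, let us take a forecast made from the structures alone. The forecaster reasoned that the silyl group would make C3 the nucleophilic end of the dipole. The forecaster judged that the oxazole ring would pull on the alkyne and place the main orbital contact at C8. It expected the meeting of C3 with C8 to be the primary contact, so C3-C8 should be further along than N5-C2 at the transition state. It thought the attack of nitrogen at C2 would lag. It expected the C3-C8 distance to be the shorter of the two. For the barrier above the complex, it guessed a value from a reasonable electronic match.

Now let us go to the saddle point itself. The optimised structure has C3-C8 at 2.12 Å and N5-C2 at 2.48 Å at the transition state.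

The forecast of 2.22 Å for C3-C8 proved 0.10 Å too long, which counts as a hit.

On the nitrogen side, the forecast of 2.42 Å for N5-C2 proved 0.06 Å too short, which counts as a hit.

Distances alone leave open how far each bond has come, and for that we need a measure: bond orders are Wiberg bond orders in the IAO basis and charges are IAO charges, at B3LYP-D3(BJ)/def2-SVP. C3-C8 has covered 34% of the way to its product bond order at the transition state, while N5-C2 has covered 17% of the way to its product bond order.

The blind forecast that C3-C8 would be further along than N5-C2 at the transition state holds: at the transition state, N5-C2 is less advanced than C3-C8.

The old multiple bonds at this point show C3-N4 with a bond order of 1.31 at the transition state, C8-C2 with a bond order of 2.47 and N4-N5 with a bond order of 2.30.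

Next, where does this point lie on the path? Along the path the bonds change in one stage, and the saddle point is early. As for the sequence, along the path N5-C2 lags behind C3-C8.

Which way does charge move between the molecules? Partner A has given up 0.19 e of charge at the transition state, and partner B has taken up 0.19 e of charge at the transition state.

That brings us to your question on height. Unless something else is named, barriers are counted from the complex of the two partners and given in electronic energy, in the gas phase, at ωB97M-V/def2-TZVP//B3LYP-D3(BJ)/def2-SVP. The calculation gives a barrier of 20.3 kcal/mol in electronic energy above the complex of the two partners at ωB97M-V/def2-TZVP//B3LYP-D3(BJ)/def2-SVP in the gas phase.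

The blind forecast of 16.0 kcal/mol for the barrier in electronic energy above the complex of the two partners at ωB97M-V/def2-TZVP//B3LYP-D3(BJ)/def2-SVP in the gas phase proved 4.3 kcal/mol too low.

What does it cost to bend the two molecules into shape, and what comes back from their contact? The 16.2 kcal/mol of electronic energy to distort partner A, the 9.1 kcal/mol of electronic energy to distort partner B and the electronic interaction energy of -15.1 kcal/mol between them add up to the barrier of 10.2 kcal/mol in electronic energy above the separated molecules at B3LYP-D3(BJ)/def2-SVP in the gas phase.

Finally, where does the step end? Beyond the saddle point comes the ring, with a -55.4 kcal/mol reaction energy in electronic energy between the minima at the two ends of the path at ωB97M-V/def2-TZVP//B3LYP-D3(BJ)/def2-SVP in the gas phase.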